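`CS[C:6](=[S:8])[O:4][c:1]1cccc(-c2c(F)c(F)c(F)c(F)c2F)c1`

Watch two bonds today: C1-S8 forms and C1-O4 breaks, in the step `CS[C:6](=[S:8])[O:4][c:1]1cccc(-c2c(F)c(F)c(F)c(F)c2F)c1>>CS[C:6]([S:8][c:1]1cccc(-c2c(F)c(F)c(F)c(F)c2F)c1)=[O:4]`. The step drawn here, read from left to right, is a 1,3 shift of an aryl group from oxygen to sulfur in O-aryl thiono compounds. Read the structures with me. C1 is a ring carbon of the aryl group, and that ring carries another ring with five fluorine atoms on it. On the left, C1 is bonded to O4, and O4 to C6. On the right, C1 is bonded to S8, and S8 to C6. What happens at C6 itself? O4-C6 rises to a double bond, and C6-S8 drops to a single bond. C6 keeps its methylthio group on both sides. One molecule goes in and one molecule comes out.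

What do you want to know about this step? How high is the barrier? From which point on the path do you count it? How far does the number move when the level changes, and when a medium surrounds the molecule?

We fix the convention before any number: unless something else is named, an energy here is an electronic energy at ωB97M-V/def2-TZVP on geometries from B3LYP-D3(BJ)/def2-SVP in the gas phase and a barrier is counted from the reactant at its lowest located minimum. So, how high? For this saddle point the calculation finds a barrier that comes to 41.4 kcal/mol in electronic energy above the reactant at its lowest located minimum at ωB97M-V/def2-TZVP//B3LYP-D3(BJ)/def2-SVP in the gas phase. And from which point do you count? The minimum at the reactant end of the path is a starting point of its own, and from there the calculation has a barrier that comes to 41.4 kcal/mol in electronic energy above the minimum at the reactant end of the path at ωB97M-V/def2-TZVP//B3LYP-D3(BJ)/def2-SVP in the gas phase.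

Now hold the geometries and vary the level. On the geometries optimised at B3LYP-D3(BJ)/def2-SVP, the saddle point's and those of the minima on both sides, the barrier in electronic energy above the reactant at its lowest located minimum in the gas phase comes to 40.1 kcal/mol at B3LYP-D3(BJ)/def2-SVP, 39.6 kcal/mol at B3LYP/6-31G(d), 37.8 kcal/mol at B3LYP-D3(BJ)/def2-TZVP, 41.5 kcal/mol at ωB97X-D/6-311+G(d,p) and 41.4 kcal/mol at ωB97M-V/def2-TZVP. How does each of these stand against the level of the geometry? Take them one at a time. With B3LYP-D3(BJ)/def2-SVP as the reference, B3LYP/6-31G(d)//B3LYP-D3(BJ)/def2-SVP moves the barrier, counted from the reactant at its lowest located minimum, by no more than 0.5 kcal/mol, in electronic energy in the gas phase: the two values count as about the same. Next in line, with B3LYP-D3(BJ)/def2-SVP as the reference, B3LYP-D3(BJ)/def2-TZVP//B3LYP-D3(BJ)/def2-SVP gives a barrier, counted from the reactant at its lowest located minimum, that is 2.3 kcal/mol lower, in electronic energy in the gas phase. And the third? With B3LYP-D3(BJ)/def2-SVP as the reference, ωB97X-D/6-311+G(d,p)//B3LYP-D3(BJ)/def2-SVP gives a barrier, counted from the reactant at its lowest located minimum, that is 1.4 kcal/mol higher, in electronic energy in the gas phase.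

What does a surrounding medium do to the number? The barrier, counted from the reactant at its lowest located minimum, rises by 1.1 kcal/mol on the way from the gas phase into a conductor-like polarizable continuum model of acetonitrile, at B3LYP-D3(BJ)/def2-SVP, in electronic energy. Staying with that medium, the barrier, counted from the reactant at its lowest located minimum, rises by 1.2 kcal/mol on the way from the gas phase into the SMD (solvation model based on density) continuum model of acetonitrile, at B3LYP-D3(BJ)/def2-SVP, in electronic energy. Now turn to the second medium. The barrier, counted from the reactant at its lowest located minimum, moves by 0.5 kcal/mol on the way from the gas phase into a conductor-like polarizable continuum model of toluene, at B3LYP-D3(BJ)/def2-SVP, in electronic energy: the two values count as about the same. With its other model, the barrier, counted from the reactant at its lowest located minimum, moves by 0.6 kcal/mol on the way from the gas phase into the SMD (solvation model based on density) continuum model of toluene, at B3LYP-D3(BJ)/def2-SVP, in electronic energy: the two values count as about the same.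

Where does the step lead? The step shows a -13.2 kcal/mol reaction energy in electronic energy between the minima at the two ends of the path at B3LYP-D3(BJ)/def2-SVP in the gas phase. It also has a -14.7 kcal/mol reaction energy in electronic energy between the minima at the two ends of the path at ωB97M-V/def2-TZVP//B3LYP-D3(BJ)/def2-SVP in the gas phase.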